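The two reactants are `CC(C)(C)[O-:2]` and `C#C[CH2:5][Br:6]`. In the anion the formal negative charge stands on O2, and O2 is bonded to a carbon that carries three methyl groups. In the bromide, C5 is a methylene carbon with two hydrogens; on one side it is bonded to Br6, on the other to a carbon-carbon triple bond that ends in a hydrogen.

The products are `C#C[CH2:5][O:2]C(C)(C)C` and `[Br-:6]`. Reading one side against the other, two bonds change. O2-C5 forms, which makes the ether. C5-Br6 breaks, which sets the bromide ion free, so the negative charge as drawn ends on Br6. The triple bond and the three methyl groups are drawn the same on both sides.

That leaves several things open. Does the exchange at C5 pass through an intermediate? Where on the path does the transition state lie? How high is it? And how do the two bonds at C5 stand at chosen points on the way?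

The shape of the path is settled at once: the path has a single stage.

To follow the bonds, a measure is needed for how much bond there is between two atoms. Throughout, the bond orders are of Wiberg's kind, in the IAO basis and the charges are IAO charges. The energies need a convention as well: barriers are counted from the complex of the two partners; the geometries were optimised in that medium too; unless something else is named they are given in electronic energy, in a conductor-like polarizable continuum model of acetonitrile, at B3LYP-D3(BJ)/ma-def2-SVP (with p functions on hydrogen).

Where is the top? In the calculation the transition state lies at 22% of the stretch of the path in which the bonds change, and judged by how far the bond changes have come, the transition state is early.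

How high is that top? The optimised saddle point stands for a 6.7 kcal/mol barrier in electronic energy above the complex of the two partners at B3LYP-D3(BJ)/ma-def2-SVP (with p functions on hydrogen) in a conductor-like polarizable continuum model of acetonitrile. A single-point energy on the same geometries yields a 9.6 kcal/mol barrier in electronic energy above the complex of the two partners at ωB97M-V/def2-TZVP//B3LYP-D3(BJ)/ma-def2-SVP (with p functions on hydrogen) in a conductor-like polarizable continuum model of acetonitrile.

Now the walk along the path, with the eye on C5 and its two partners, O2 on one side and Br6 on the other. What are the two distances, and what bond orders go with them, close to the saddle point? There, 26% into the stretch of the path in which the bonds change, the electronic energy at B3LYP-D3(BJ)/ma-def2-SVP (with p functions on hydrogen) in a conductor-like polarizable continuum model of acetonitrile stands at 6.6 kcal/mol above the complex of the two partners; O2-C5 is 2.39 Å long (bond order 0.22), C5-Br6 is 2.29 Å long (0.59).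

Each bond also has a mark of its own on the path. For the bond to bromine, C5-Br6 reaches half of its change at 37% of the stretch of the path in which the bonds change. For the bond to oxygen, O2-C5 reaches half of its change at 55% of that stretch.

The next place to look is beyond both of these marks, toward the product end. The things to read there are again the distance from O2 to C5, the distance from C5 to Br6, the two bond orders, and the energy relative to the starting complex. The computed path shows that 75% into the stretch of the path in which the bonds change, the electronic energy at B3LYP-D3(BJ)/ma-def2-SVP (with p functions on hydrogen) in a conductor-like polarizable continuum model of acetonitrile stands at 15.4 kcal/mol below the complex of the two partners; O2-C5 is 1.83 Å long (bond order 0.72), C5-Br6 is 2.77 Å long (0.10).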